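`CC(C)(C)/[CH:4]=[CH:2]\[O:7][CH2:9]/[CH:1]=[CH:5]/C>>CC(C)(C)[C@H:4]([C@@H:5](C)[CH:1]=[CH2:9])[CH:2]=[O:7]`

`C/[CH:5]=[CH:1]/[CH2:9][O:7]/[CH:2]=[CH:4]\C1CC1>>C[C@H:5]([CH:1]=[CH2:9])[C@H:4](C1CC1)[CH:2]=[O:7]`

Read from left to right, both reactions drawn here are of one class: each is a Claisen-type [3,3]-sigmatropic rearrangement of an allyl vinyl or allyl aryl ether, sulfide or amine.

One change separates the two structures: the group on C4 is a tert-butyl group in the tert-butyl member and a cyclopropyl group, a ring of three carbons, in the cyclopropyl member. Everything else is drawn alike. Each reactant is an allyl vinyl ether built around O7. On one side of that oxygen stands the vinyl part, C2 double-bonded to C4. On the other stands the allyl part: methylene carbon C9, joined to C1, with C1 double-bonded to C5, and C5 carrying a methyl group. In both members C4-C5 forms and O7-C9 breaks. As drawn, C2-O7 rises to a double bond, C9-C1 rises to a double bond, C4-C2 drops to a single bond and C1-C5 drops to a single bond. The reacting atoms C4, C2, O7, C9, C1 and C5 form a ring of six atoms. The changed group sits directly on C4, an atom that gains a bond. Each product is an open-chain aldehyde: C2 and O7 make the aldehyde group, C4 bears the changed group and is bonded to C5, C5 bears the methyl group, and C1 and C9 make a terminal alkene. C4 and C5 are stereocentres in both products.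

Both members' barriers are counted from the reactant at its lowest located minimum; which barrier is the lower is said only for gaps over 1.0 kcal/mol; the numbers compared are electronic energies in the gas phase; one set of geometries, from B3LYP-D3(BJ)/def2-SVP, serves both levels. Each member's transition state is a boat; the chair paths are not compared here.

The barriers at M06-2X/def2-TZVP are 39.6 kcal/mol for the tert-butyl member and 37.4 kcal/mol for the cyclopropyl member; the gap is 2.2 kcal/mol, and the lower barrier is the cyclopropyl member's.

At ωB97M-V/def2-TZVP, the tert-butyl member has a barrier of 38.5 kcal/mol and the cyclopropyl member one of 36.0 kcal/mol; between the two lies a gap of 2.5 kcal/mol, the cyclopropyl member being the lower.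

Between M06-2X/def2-TZVP and ωB97M-V/def2-TZVP the two barriers move by -1.1 kcal/mol (the tert-butyl member) and -1.4 kcal/mol (the cyclopropyl member); taken as the cyclopropyl member's barrier less the tert-butyl member's, the gap is -2.2 kcal/mol at M06-2X/def2-TZVP and -2.5 kcal/mol at ωB97M-V/def2-TZVP, a move of 0.3 kcal/mol.

Among 1,459 counted pairs that 1,490 reactions of the class form, the median size of a barrier's move is 1.2 kcal/mol, that of a gap's move 0.2 kcal/mol; 0.4 kcal/mol or less holds for eight of ten gaps; where the gap is called at M06-2X/def2-TZVP, in 820 pairs, the order holds at ωB97M-V/def2-TZVP in 753, turns in none and is too close to call in 67; this pair is one of those counted.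

As for a further pair of this class, the gap at M06-2X/def2-TZVP carries over to ωB97M-V/def2-TZVP as it is, within 0.4 kcal/mol in eight cases of ten; the barriers themselves move at least twice as far: 1.2 kcal/mol in the median against 0.2 kcal/mol; none of these numbers says how accurate either level is.

For this pair the gap's move is 0.3 kcal/mol: within the 0.4 kcal/mol of eight in ten; the cyclopropyl member has the lower barrier at M06-2X/def2-TZVP and at ωB97M-V/def2-TZVP alike: the order holds.

How often such an estimate holds was counted on some computed cases of the class; for further cases it may hold less often.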